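Let us begin with what stands on the board. The reactant is `NC1=NCC(=O)N=C1`, a ring of six atoms, and with labels it is `N[C:5]1=[N:8][CH2:7][C:3](=O)[N:9]=[CH:4]1`. C5 bears an amino group and is drawn with a double bond to N8. N8 is joined to the methylene carbon C7. C7 is joined to C3, which bears the carbonyl oxygen. C3 is joined to N9, and N9 has a double bond to C4, the ring carbon with one hydrogen, which closes the ring back to C5. The product `C=N/C(N)=C\N=C=O` is an open chain.

Which bonds must change? C7-C3 breaks, and it is the only bond that does. Around it the double bonds are redrawn. C7-N8 rises to a double bond, so C7 ends as the methylene end of an imine. C5-N8 drops to a single bond. C5-C4 rises to a double bond. C4-N9 drops to a single bond. C3-N9 rises to a double bond, so N9, C3 and the oxygen end as an isocyanate group.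

What would one expect from the drawing alone? The forecaster reasoned that this is a pericyclic ring opening, akin to the opening of a cyclohexadiene. It reasoned that the cleavage would be helped at both ends, by the imine taken up at N8 and by the isocyanate forming at N9. The amino group was expected to support the new double bond next to it. Against that, the forecaster thought the open chain would give up the cyclic amide and any cyclic delocalisation (a mistaken premise: the unit is an N-acyl imine rather than an ordinary amide, and the saturated C7 interrupts conjugation around the ring). The barrier should therefore come out below that of the all-carbon parent, yet the forecaster thought it would stay far from easy. With a step pictured as close to thermoneutral, the transition state should sit midway. The forecaster argued that the path would pass one transition state with no intermediate, since no second bond change would remain after the cleavage.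

Now we walk the path, and we need our conventions. For the energies, the level is B3LYP-D3(BJ)/def2-SVP in the gas phase and the energies are given in electronic energy, unless something else is named; a barrier is counted from the minimum at the reactant end of the path. For the bonds, by bond order is meant the Wiberg bond order in the IAO basis, by charge the IAO charge.

We keep our eyes on the breaking bond near the top of the climb: 50% into the stretch of the path in which the bonds change, the electronic energy at B3LYP-D3(BJ)/def2-SVP in the gas phase stands at 30.4 kcal/mol above the minimum at the reactant end of the path; C7-C3 is 2.03 Å long (bond order 0.42). The reacting atoms form a ring of six atoms at the saddle point, and the transition state lies at 52% of the stretch of the path in which the bonds change. The climb itself comes out as a 30.5 kcal/mol barrier in electronic energy above the minimum at the reactant end of the path at B3LYP-D3(BJ)/def2-SVP in the gas phase. Right beside it, a single point on the same geometry yields a 39.3 kcal/mol barrier in electronic energy above the minimum at the reactant end of the path at ωB97M-V/def2-TZVP//B3LYP-D3(BJ)/def2-SVP in the gas phase. On the height, the blind forecast of 35.0 kcal/mol for the barrier in electronic energy above the minimum at the reactant end of the path at B3LYP-D3(BJ)/def2-SVP in the gas phase lies 4.5 kcal/mol over the calculated value.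

Next we look at the product end of the stretch, where the methylene end and the isocyanate carbon stand apart: 98% into the stretch of the path in which the bonds change, the electronic energy at B3LYP-D3(BJ)/def2-SVP in the gas phase stands at 18.7 kcal/mol above the minimum at the reactant end of the path; C7-C3 is 2.47 Å long (bond order 0.06).

As for the position of the saddle point, the blind forecast that the transition state would be central does not hold: judged by how far the bond changes have come, the transition state is late. The forecast that the path would run in one stage holds: along the path the bonds change in one stage.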